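`C[S@:8](=[O:3])[C:5](C)(C)[CH2:6]CC(=O)C(F)(F)F`

Look at the bonds that have to be made and broken, H6-O3, H6-C6 and C5-S8, in the reaction as drawn: `C[S@:8](=[O:3])[C:5](C)(C)[CH2:6]CC(=O)C(F)(F)F>>C[S:8][OH:3].C[C:5](C)=[CH:6]CC(=O)C(F)(F)F`. As drawn, from left to right, this step is a sulfoxide syn elimination. What do you have on the left? One molecule, with S8 as a stereocentre: S8 carries a methyl group, the oxygen O3 on a double bond, and C5. Besides S8 and C6, C5 carries two methyl groups. C6 is a methylene carbon, and H6 is one of its two hydrogens. A second methylene group links C6 to a ketone carbonyl, and the carbonyl carbon bears a trifluoromethyl group. And on the right? Two molecules. In the small one, S8 bears a methyl group and O3, and O3 bears the former H6. The other is an alkene that keeps the ketone and its trifluoromethyl group. What happens at the reacting atoms? H6 passes from C6 to O3: H6-O3 forms and H6-C6 breaks. C5-S8 breaks too, and C5-C6 rises to a double bond. You now find two methyl groups on C5, and one hydrogen and the methylene group on C6. The bond between sulfur and oxygen, drawn double on the left, is drawn single on the right. The energies are electronic, in the gas phase; by reaction energy is meant the difference between the separate, relaxed molecules of the two sides; only the level of the energy changes: the geometries are those of B3LYP-D3(BJ)/def2-SVP. The reaction energy of this step is 13.3 kcal/mol at M06-2X/def2-TZVP, 14.9 kcal/mol at ωB97M-V/def2-TZVP, a shift of +1.6 kcal/mol. Within the class, over 87 counted steps, shifts run from +1.5 kcal/mol to +2.3 kcal/mol in eight cases of ten, with a median of +1.9 kcal/mol; this step, one of those counted, lies inside that span. Given a further step of the class, the class's rule gives its reaction energy at ωB97M-V/def2-TZVP as the one at M06-2X/def2-TZVP plus 1.9 kcal/mol, usually to within 0.4 kcal/mol, as far as that span reaches from the median; the margin is on the shift between the two levels alone, not on how accurate either level is. This step by the rule: 13.3 kcal/mol plus 1.9 kcal/mol comes to 15.2 kcal/mol; at ωB97M-V/def2-TZVP the calculation gives 14.9 kcal/mol, 0.3 kcal/mol away, inside the margin.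

How often such an estimate holds was counted on some computed cases of the class; for further cases it may hold less often.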